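Which groups sit at the atoms that react? The reaction as drawn is `C[C:1]#[N+:3][CH2-:7].C/[CH:4]=[CH:2]\[N+](=O)[O-]>>C[C:1]1=[N:3][CH2:7][C@H:4](C)[C@@H:2]1[N+](=O)[O-]`.

As drawn, from left to right, this step is a 1,3-dipolar cycloaddition of a nitrile ylide to an alkene.

What is each molecule? On the left stand the nitrile ylide `[CH2-][N+]#CC` and the alkene `C/C=C\[N+](=O)[O-]`. On the right stands one molecule, `CC1=NC[C@H](C)[C@@H]1[N+](=O)[O-]`, a ring of five atoms with one nitrogen among them.

What sits on the reacting atoms? In the ylide, C1 carries a methyl group. N3 bears the formal positive charge, and C7, a methylene end, bears the formal negative charge. In the alkene, C4 carries a methyl group and C2 carries a nitro group, and the two groups are drawn cis across the double bond.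

Which bonds are new on the right? C1-C2 forms, joining the ylide carbon with its methyl group to the carbon with the nitro group. C7-C4 forms, joining the methylene end to the carbon with the alkene's methyl group.

What is gone from the left side? No bond breaks as drawn. C2-C4 drops to a single bond, and the triple bond at N3 appears as a double bond to C1. The formal charges on N3 and C7 are gone. C4 and C2 are drawn as stereocentres in the ring.

Geometries, harmonic frequencies and energies are all computed at B3LYP-D3(BJ)/def2-SVP in the gas phase; the two reaction energies told here are taken between the separate, relaxed molecules of the two sides, as the product side's energy less the reactant side's; throughout this class two molecules become one.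

This step's reaction energy: -72.6 kcal/mol in electronic energy, -66.6 kcal/mol with zero-point energy; the correction is +6.0 kcal/mol.

Zero-point energy is what vibrations hold even at absolute zero; where two molecules join, part of their translation and rotation turns into new vibrations, which add to the product side's zero-point energy.

Over all 22,029 computed steps in which two molecules become one, whatever their class, none larger than 28 non-hydrogen atoms, the corrections centre on a median of +4.5 kcal/mol, with four in five between +3.4 kcal/mol and +5.6 kcal/mol; without a class to go by, the estimate is the electronic reaction energy plus 4.5 kcal/mol, give or take 1.1 kcal/mol. That count is mostly of cycloadditions, though, and a whole class of any kind can lie outside its margin.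

Narrowed to this class (262 counted steps) the median correction is +6.1 kcal/mol and four in five fall between +5.6 kcal/mol and +6.6 kcal/mol; this step lies inside that range.

On a further step of the class the estimate of the reaction energy with zero-point energy is its electronic reaction energy plus 6.1 kcal/mol, give or take 0.5 kcal/mol, as far as that range reaches from the median; the two margins come from how far the corrections scatter; the error of the level itself is in neither.

Here the rule by the count of molecules yields -68.1 kcal/mol and the calculation -66.6 kcal/mol: a gap of 1.5 kcal/mol, outside that rule's margin of 1.1 kcal/mol.

Worked with the class's median, -72.6 kcal/mol plus 6.1 kcal/mol comes to -66.5 kcal/mol, 0.1 kcal/mol from the computed -66.6 kcal/mol, inside the class's margin of 0.5 kcal/mol; of the two the class's rule lands nearer.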